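Read as drawn, the reactant `[H]/N=[C:4](/C[C:7](C)=[O:3])[NH2:9]` is an open chain. C4 carries an imine nitrogen by a double bond, the amino group N9 by a single bond, and a methylene group. That methylene group is the only link to C7, which bears a methyl group and the carbonyl oxygen O3. In the product `[H]/N=[C:4]1/C[C:7](C)([NH2:9])[O:3]1`, O3 is bonded to both C4 and C7, so a ring of four atoms has closed: O3, C4, the methylene carbon and C7. The imine nitrogen stays on C4, outside that ring, and N9 now sits on C7 beside the methyl group. Read off the two drawings, C7-N9 forms, C4-O3 forms, C4-N9 breaks, and C7-O3 drops to a single bond. The reacting atoms C4, N9, C7 and O3 make up a ring of four atoms at the transition state.

From these structures alone a forecaster worked out a sequence. The forecaster reasoned that C4 should be open to attack because two nitrogens sit on it, and that O3 would be the atom to reach it across the methylene spacer. It therefore expected the carbon-oxygen bond to close the ring as the opening event. The forecaster argued that N9 would then be pushed off C4 and would slide over to C7. The path was expected to pass a single transition state yet to fall into two stages, ring closure and then the nitrogen shift. The forecaster thought the product should lie above the reactant in energy, and it expected the transition state to sit late. A neutral molecule that closes a small ring while giving up a carbon-nitrogen bond should, in the forecaster's view, face a barrier that it guessed as a definite figure.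

Two conventions are needed to follow the calculation. On energies, the level is B3LYP-D3(BJ)/def2-SVP in the gas phase and the energies are given in electronic energy, unless something else is named; a barrier is counted from the minimum at the reactant end of the path. On bonding, the bond orders are of Wiberg's kind, in the IAO basis and the charges are IAO charges.

The place to look on the way up is the triangle of N9 with its two carbons, with O3 and C4 alongside: 51% into the stretch of the path in which the bonds change, the electronic energy at B3LYP-D3(BJ)/def2-SVP in the gas phase stands at 75.7 kcal/mol above the minimum at the reactant end of the path; C7-N9 is 1.61 Å long (bond order 0.71), C4-O3 is 2.21 Å long (0.16), C4-N9 is 1.81 Å long (0.61). Where the summit stands is a separate question, and the transition state lies at 58% of the stretch of the path in which the bonds change. There the computed path has a barrier in electronic energy above the minimum at the reactant end of the path at B3LYP-D3(BJ)/def2-SVP in the gas phase that comes to 78.6 kcal/mol. On the same geometries, the second functional yields a barrier in electronic energy above the minimum at the reactant end of the path at ωB97M-V/def2-TZVP//B3LYP-D3(BJ)/def2-SVP in the gas phase that comes to 77.4 kcal/mol. As to the height, the blind forecast of 50.0 kcal/mol for the barrier in electronic energy above the minimum at the reactant end of the path at B3LYP-D3(BJ)/def2-SVP in the gas phase came out 28.6 kcal/mol too low. The blind forecast that the transition state would be late does not hold: judged by how far the bond changes have come, the transition state is central.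

Beyond the summit the bond to watch is C4-O3, together with what remains between C4 and N9: 75% into the stretch of the path in which the bonds change, the electronic energy at B3LYP-D3(BJ)/def2-SVP in the gas phase stands at 68.0 kcal/mol above the minimum at the reactant end of the path; C7-N9 is 1.49 Å long (bond order 0.93), C4-O3 is 1.87 Å long (0.58), C4-N9 is 2.19 Å long (0.14).

What remains is the sequence of the bond changes. For the bond that places nitrogen on the former carbonyl carbon, C7-N9 is half changed at 41% of the stretch of the path in which the bonds change. For the ring-closing bond, C4-O3 is half changed at 71% of that stretch. Relative to the breaking bond, along the path C4-O3 lags behind C4-N9. On the sequence of the two forming bonds, the blind forecast that C4-O3 would change before C7-N9 along the path does not hold: along the path C7-N9 changes before C4-O3. Concerning the shape of the path, the forecast that the path would run in two stages does not hold: the path runs in one stage.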